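Question: how does the triene `C=C/C=C(/Br)C=C` close to the ring `BrC1=CCCC=C1`, where on the path does the transition state lie, and how high is the barrier?

Start with the groups on the reacting atoms, using the labelled reaction `Br/[C:6](=[CH:4]/[CH:1]=[CH2:9])[CH:3]=[CH2:7]>>Br[C:6]1=[CH:3][CH2:7][CH2:9][CH:1]=[CH:4]1`. The reactant is an open chain of six carbon atoms. C6 carries the bromine atom and is joined to C4 and C3. C3 bears the methylene end C7. C4 is joined to C1, which bears the other methylene end C9. The bromine atom therefore sits on an inner carbon of the chain, and both chain ends carry only hydrogen atoms. In the product the same six carbon atoms make a six-membered ring. C9-C7 forms as the one new bond. C1-C4 rises to a double bond and C6-C3 rises to a double bond. C9-C1 drops to a single bond, C4-C6 drops to a single bond, and C3-C7 drops to a single bond. The bromine atom stays on C6 on both sides of the arrow.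

From the structures alone, the forecaster reasoned that the two vinyl arms stand on the same side of the middle double bond, so that no isomerisation would have to come ahead of the closure. It reasoned that the cost of the step would lie mainly in twisting the conjugated chain until the two ends come within bonding range. The forecaster thought that a bromine atom on an inner carbon should leave the barrier close to that of the unsubstituted triene. The forecaster judged that the double bonds would shift along with the new bond, so it expected a central transition state. It expected no plateau and no hidden second event on the way down, and so guessed a path in one stage.

Now the calculation, with its conventions stated once: barriers are counted from the minimum at the reactant end of the path; unless something else is named they are given in electronic energy, in the gas phase, at B3LYP-D3(BJ)/def2-SVP; charges are IAO charges and bond orders are Wiberg bond orders in the IAO basis.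

Look at the distance between the two methylene ends near the start of the bond changes: 2% into the stretch of the path in which the bonds change, the electronic energy at B3LYP-D3(BJ)/def2-SVP in the gas phase stands at 6.8 kcal/mol above the minimum at the reactant end of the path; C9-C7 is 2.82 Å long (bond order 0.06). The next thing to locate is the top of the path, and the transition state lies at 49% of the stretch of the path in which the bonds change. The height of that top is a barrier in electronic energy above the minimum at the reactant end of the path at B3LYP-D3(BJ)/def2-SVP in the gas phase that comes to 19.6 kcal/mol. Beside it stands a barrier in electronic energy above the minimum at the reactant end of the path at ωB97M-V/def2-TZVP//B3LYP-D3(BJ)/def2-SVP in the gas phase that comes to 23.4 kcal/mol. As for the height, the blind forecast of 30.0 kcal/mol for the barrier in electronic energy above the minimum at the reactant end of the path at B3LYP-D3(BJ)/def2-SVP in the gas phase was 10.4 kcal/mol too high.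

On the product side, look at the same pair of atoms again: 74% into the stretch of the path in which the bonds change, the electronic energy at B3LYP-D3(BJ)/def2-SVP in the gas phase stands at 9.7 kcal/mol above the minimum at the reactant end of the path; C9-C7 is 1.99 Å long (bond order 0.80).

On the place of the saddle point, the blind forecast that the transition state would be central holds: judged by how far the bond changes have come, the transition state is central. The forecast that the path would run in one stage holds: along the path the bonds change in one stage.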